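`[CH3:8][OH:6].CC(C)OC[C:2](C)=[O:1]`

On one side of the step, carbon C8 of methanol carries three hydrogens, among them H8, and the hydroxyl oxygen O6, which bears H6. On the other side stands a ketone whose carbonyl carbon C2 is double-bonded to O1 and carries a methyl group and a methylene group; that methylene group is joined through an ether oxygen to an isopropyl group. The reaction as drawn is `[CH3:8][OH:6].CC(C)OC[C:2](C)=[O:1]>>[CH2:8]=[O:6].CC(C)OC[C@H:2](C)[OH:1]`. The step drawn here, read from left to right, is an uncatalysed transfer of two hydrogens from an alcohol to a carbonyl group. H8 passes from C8 to C2: H8-C8 breaks and H8-C2 forms. H6 passes from O6 to O1: O6-H6 breaks and H6-O1 forms. C8-O6 rises to a double bond, and formaldehyde is the product on that side. C2-O1 drops to a single bond, and O1 with H6 is the hydroxyl group of the other product. In that alcohol, C2 holds the former H8, O1, the methyl group and the methylene group, and it is drawn with a defined configuration. The geometries are those optimised in the gas phase, and a solvent model enters by single-point energies on them; a barrier is counted from the separated molecules; all barriers rest on electronic energies from B3LYP-D3(BJ)/def2-SVP. The barrier of this step is 22.0 kcal/mol in the gas phase, 24.5 kcal/mol in a conductor-like polarizable continuum model of acetonitrile: a change of +2.5 kcal/mol. With 249 steps of this class counted, the median of the shifts is +2.4 kcal/mol, and +1.7 kcal/mol to +3.0 kcal/mol is the span of eight in ten; this step, itself counted, lies within that span. If a further step of this class is in question, add 2.4 kcal/mol to its barrier in the gas phase to estimate the one in the conductor-like model of acetonitrile, the margin being 0.7 kcal/mol (so far does the span reach from its median); no error of a continuum model is in that margin, only the spread of the shift. For the step at hand, 22.0 kcal/mol plus 2.4 kcal/mol gives 24.4 kcal/mol, and the calculation in the conductor-like model of acetonitrile has 24.5 kcal/mol, and that leaves 0.1 kcal/mol, inside the margin; without the 2.4 kcal/mol of the rule the gap is 2.5 kcal/mol. B3LYP-D3(BJ)/def2-SVP puts this step's gas-phase barrier too low: on the same geometries ωB97M-V/def2-TZVP gives 31.2 kcal/mol.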